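`O=[N+]([O-])c1ccc([N:8]2[C:4](=O)[CH2:7][CH2:9]2)cc1`

How far along its path does the saddle point of this step lie, and where does that place the step among the others of its class? At the reactant end of the path, before any bond has started to change, there is a single molecule, and its four-membered ring is made of N8, C4, C7 and C9. The reaction, with these atoms labelled, is `O=[N+]([O-])c1ccc([N:8]2[C:4](=O)[CH2:7][CH2:9]2)cc1>>O=[N+]([O-])c1ccc([N:8]=[C:4]=O)cc1.[CH2:7]=[CH2:9]`. The step drawn here, read from left to right, is a [2+2] cycloreversion of a beta-lactam to an alkene and an isocyanate.

Take the reacting atoms in turn, as the reactant `O=[C:4]1[CH2:7][CH2:9][N:8]1c1ccc([N+](=O)[O-])cc1` has them. N8 is the ring nitrogen. It is bonded to C4 and C9, and its third bond goes to a carbon of a benzene ring outside the lactam. That benzene ring carries a nitro group at the position opposite the carbon bonded to N8. The nitro group is drawn alike on both sides of the reaction, with a formal positive charge on its nitrogen and a formal negative charge on one of its oxygens. C4 is the carbonyl carbon: it bears a double-bonded oxygen and is joined to N8 and C7. C7 and C9 are methylene groups bonded to each other. C7 stands next to the carbonyl carbon and C9 next to the ring nitrogen, and each bears two hydrogens and no other substituent.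

Two bonds of the ring break, C7-C4 and C9-N8, and these two share no atom. The other two ring bonds stay and change in order. C7-C9 rises to a double bond, which makes the two methylene groups the ethene `C=C`. N8-C4 rises to a double bond as well, and this gives the isocyanate `O=[C:4]=[N:8]c1ccc([N+](=O)[O-])cc1`, in which C4 stands between N8 and the oxygen, doubly bonded to each. The benzene ring with its nitro group stays on N8, and the one ring of four atoms has opened into two separate molecules.

Energies are electronic, at B3LYP-D3(BJ)/def2-SVP in the gas phase, counted from the minimum at the reactant end of the path; how far a bond has come means the share made of its change in Wiberg bond order between the path's two ends. This step's barrier is 57.8 kcal/mol and its reaction energy +18.1 kcal/mol. At the saddle point C7-C4 measures 1.90 Å (bond order 0.45) and C9-N8 measures 2.28 Å (bond order 0.19). At the saddle point the two breaking bonds have come 66% of their way on the mean; its class, 34 steps computed alike, has a median of 66%, with eight of ten from 55% to 66%: this step lies at the upper edge of that span. Of these steps the half with a reaction energy of +13.8 kcal/mol or under has its saddle points at a median of 62%, the other half at 66%: in this class the two halves do not part clearly; this step is of the more uphill half. From class to class: of the 87 classes computed alike, the third whose median reaction energies are the most downhill (-107.9 kcal/mol to -31.5 kcal/mol) has its classes' saddle points at a median of 27%, the middle third 39%, the third at the uphill end (-9.5 kcal/mol to +39.7 kcal/mol) 51%; this step's class, at +13.8 kcal/mol, is of the last third; for related steps textbooks know this direction, the more downhill the earlier the saddle point, as the Hammond postulate. In 0 of every 100 steps of this step's class the bond that stands in C7-C4's place is further along at the saddle point than the one in C9-N8's, in 94 the other way round; in 6 the two are level or no call can be made; in this step C9-N8 is the further along.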